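The forecaster saw the structures, the bonds that change, the level and the medium. It saw no number from the calculation. I start from the same place and write the reaction down: `Clc1ccccc1[N+:4]#[C-:6].CS[c:5]1[n:3][n:9][c:11](SC)[n:2][n:10]1>>CS[C@@:5]12[C:6](=[N:4]c3ccccc3Cl)[C@@:11](SC)([N:9]=[N:3]1)[N:2]=[N:10]2`.

I read the left side first. C6 is the terminal carbon of the isocyanide. It is bonded only to N4, which carries the aryl ring with its ortho chlorine. The other molecule is a six-membered ring of two carbons and four nitrogens. C5 and C11 stand opposite each other in it, and each carries a methylthio group. C5 is bonded to N3 and N10. C11 is bonded to N9 and N2. N3 is bonded to N9, and N2 to N10. Now the right side. C6 is bonded to both C5 and C11, so two bonds must form: C6-C5 and C6-C11. N9-N3 and N10-N2 are drawn as double bonds. C6 keeps N4 through a double bond. Three bridges now join C5 and C11: N3 with N9, N10 with N2, and C6 alone. As drawn, from left to right, this step is a [4+1] cycloaddition of an isocyanide to a 1,2,4,5-tetrazine. Partner A is `[C-:6]#[N+:4]c1ccccc1Cl`, which bears N4 and C6, and partner B is `CS[c:5]1[n:3][n:9][c:11](SC)[n:2][n:10]1`, which bears N2, N3, C5, N9, N10 and C11.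

What would somebody expect from this drawing alone? The forecaster pictured C6 bridging C5 and C11 in one event. It reasoned that the methylthio groups would donate into the ring and make C5 and C11 less electrophilic. It judged the aryl isocyanide to be a modest nucleophile. The forecaster argued that the ring's aromatic stabilisation would have to be paid for at the transition state, and that two azo units would return some of it. The forecaster concluded that the barrier should be reachable. The forecaster reasoned that C6 would act as a nucleophile at one ring carbon and would then accept back-donation at the other. That should leave the two new bonds formed to different extents, one committed and the other longer. It judged the choice arbitrary, since the two ring carbons would be equivalent in the reactant. The forecaster assumed that C6-C11 would be the shorter of the two. It reasoned that both bonds would still be well beyond their final lengths, and that the ring would still be largely planar. The forecaster concluded that the transition state should sit near the middle of the path.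

Now I turn to the calculation and begin at the saddle point itself. The optimised structure has a single imaginary frequency of 282i cm-1. I ask what moves in that mode. Of the stretching of the two forming bonds in the imaginary mode, C6-C5 makes up 62%.

I take the forming bonds one at a time. For the bond to C5, I find a C6-C5 distance of 1.94 Å at the transition state. The forecast of 2.50 Å for C6-C5 turned out 0.56 Å too long. For the bond to C11, I find a C6-C11 distance of 2.06 Å. The forecast of 2.12 Å for C6-C11 turned out 0.06 Å too long, which counts as a hit. For scale, I set beside them a C6-C5 distance of 1.57 Å at the product end of the path and a C6-C11 distance of 1.56 Å.

Now the energy. One convention comes before any figure: unless the sentence names something else, read every energy as free energy (low modes after Grimme, 1 M) at ωB97M-V/def2-TZVP on geometries from B3LYP-D3(BJ)/def2-SVP in the gas phase and every barrier as measured from the complex of the two partners. I want the price of the climb in parts: what each partner pays to bend into its saddle-point shape, and what the two give back once they touch. The 0.1 kcal/mol of electronic energy to distort partner A, the 31.3 kcal/mol of electronic energy to distort partner B and the electronic interaction energy of -17.3 kcal/mol between them add up to the barrier of 14.1 kcal/mol in electronic energy above the separated molecules at B3LYP-D3(BJ)/def2-SVP in the gas phase. The barrier I am after is a free energy counted from the complex. The calculation gives a barrier of 27.0 kcal/mol at ωB97M-V/def2-TZVP//B3LYP-D3(BJ)/def2-SVP in the gas phase, in free energy (low modes after Grimme, 1 M), above the complex of the two partners. The blind forecast of 24.0 kcal/mol for the barrier in free energy (low modes after Grimme, 1 M) above the complex of the two partners at ωB97M-V/def2-TZVP//B3LYP-D3(BJ)/def2-SVP in the gas phase turned out 3.0 kcal/mol too low. The two ends of the path are linked by a 7.1 kcal/mol reaction energy at ωB97M-V/def2-TZVP//B3LYP-D3(BJ)/def2-SVP in the gas phase, in free energy (low modes after Grimme, 1 M), between the minima at the two ends of the path.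

Two frontier pairings are open to these partners. The gap from the HOMO of partner B to the LUMO of partner A at B3LYP-D3(BJ)/def2-SVP, 4.7 eV, is larger than the gap from the HOMO of partner A to the LUMO of partner B at B3LYP-D3(BJ)/def2-SVP, 4.3 eV. Then I follow the charge between them. Charges are IAO charges and bond orders are Wiberg bond orders in the IAO basis, at B3LYP-D3(BJ)/def2-SVP. Partner A has given up 0.21 e of charge at the transition state, and partner B has taken up 0.21 e of charge at the transition state. At the bridging atom, I compare C6 with a charge of -0.07 e at the reactant end of the path with C6 with a charge of 0.10 e at the transition state. On one ring carbon, I compare C5 with a charge of 0.07 e at the reactant end of the path with C5 with a charge of 0.05 e at the transition state. On the other, I compare C11 with a charge of 0.08 e at the reactant end of the path with C11 with a charge of 0.04 e at the transition state.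

Now the bonds themselves at the saddle point. The bond order of C6-C5 at the transition state, 0.43, is larger than that of C6-C11, 0.36. The nitrogen pairs show a bond order of 1.60 for N10-N2 at the transition state and a bond order of 1.61 for N9-N3. The isocyanide link shows a bond order of 2.39 for C6-N4. Around C5, I read a bond order of 1.15 for C5-N10 and a bond order of 1.15 for C5-N3. Around C11, I read a bond order of 1.17 for N2-C11 and a bond order of 1.18 for C11-N9.

How far have the forming bonds come along the path? C6-C5 stands at 51% of its change in bond order, and C6-C11 stands at 41% of its change in bond order. The two forming bonds have made 46% of their change in bond order on average. The blind forecast that the transition state would be central holds: this is a central transition state.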